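What does the exchange of one group on an alkene carbon do to a ring-forming step, at the barrier and at the transition state? The ethyl member runs as `CC(C)/[CH:9]=[S+:7]/[O-:4].CC[C:8](C)=[CH2:3]>>CC[C@@:8]1(C)[O:4][S:7][C@@H:9](C(C)C)[CH2:3]1`. Here `CC(C)/[CH:9]=[S+:7]/[O-:4]` meets the alkene `[CH2:3]=[C:8](C)CC`: C9 bonds to C3, O4 bonds to C8, and a five-membered ring containing S7 closes. In the same step, C9-S7 and C3-C8 each drop to a single bond. The methoxy member has `[CH2:3]=[C:8](C)OC` as its alkene and the same sulfur-containing partner. Only the group on C8 differs, an ethyl group in one member and a methoxy group in the other.

That group therefore stands directly on an atom that gains a bond. C3, the other alkene carbon, lies next to it. How high is the barrier in each member? Which of the two new bonds responds to the exchange, and in which direction? What happens to the charge on the atoms that meet?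

The setting, unless another is named: electronic energy, ωB97M-V/def2-TZVP//B3LYP-D3(BJ)/def2-SVP, the gas phase, with a barrier measured from the separated molecules. In the calculation, going from the methoxy member to the ethyl member raises the barrier in electronic energy above the separated molecules at ωB97M-V/def2-TZVP//B3LYP-D3(BJ)/def2-SVP in the gas phase by 1.5 kcal/mol, from 15.5 kcal/mol to 17.0 kcal/mol.

Now the two transition states. Bond orders are Wiberg bond orders in the IAO basis and charges are IAO charges, at B3LYP-D3(BJ)/def2-SVP. The group stands on C8. The bond to ask about next is O4-C8, and the optimised structures give its length: O4-C8 at the transition state of the methoxy member, 2.60 Å, is longer than that bond at the transition state of the ethyl member, 2.33 Å. Then comes the other new bond, at C3: C9-C3 at the transition state of the methoxy member, 2.10 Å, is shorter than that bond at the transition state of the ethyl member, 2.19 Å. Within the methoxy member, at the transition state of the methoxy member, O4-C8 is less advanced than C9-C3. As for the place of these structures on the path, the transition state is early in both members.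

Where does the step end? The computed answer is that the reaction energy in electronic energy between the separate, relaxed molecules of the two sides at ωB97M-V/def2-TZVP//B3LYP-D3(BJ)/def2-SVP in the gas phase for the methoxy member, -38.9 kcal/mol, and that for the ethyl member, -38.2 kcal/mol, are about the same. A second pair of barriers stands beside the first: the barrier in electronic energy above the separated molecules at B3LYP-D3(BJ)/def2-SVP in the gas phase for the methoxy member, 3.7 kcal/mol, is lower than that for the ethyl member, 6.4 kcal/mol.

Next come the charges, starting with the atom that carries the varied group. The charge on C8 at the transition state of the methoxy member, 0.27 e, is more positive than that at the transition state of the ethyl member, 0.11 e. At the other new bond, the two members are about the same in the charge on C9 and the charge on C3, all at the transition state. O4 is the atom that C8 bonds to, and the calculation places its charge as follows: the charge on O4 at the transition state of the ethyl member, -0.76 e, is more positive than that at the transition state of the methoxy member, -0.83 e.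

Does the charge on O4 at the transition state go along with the barrier here?

In this pair the lower barrier in electronic energy above the separated molecules at ωB97M-V/def2-TZVP//B3LYP-D3(BJ)/def2-SVP in the gas phase goes with the more negative charge on O4 at the transition state.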